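What could the forecaster see? It saw the structures at the two ends of the step and which bonds change. What could it not see? It saw no number from any calculation, neither an energy nor a distance. The drawn step is `CC(C)O[C:3](=[CH2:5])[CH2:7][N+:6](C)(C)[O-:1]>>CC(C)O[C:3]([CH2:5][O:1][N:6](C)C)=[CH2:7]`.

Anyone can read the same facts off that drawing. On the left, N6 carries two methyl groups, a formal positive charge and O1, and O1 has the formal negative charge. C7 links N6 to C3. C3 bears the isopropoxy group and is doubly bonded to C5. On the right, O1 sits between C5 and N6, the nitrogen is neutral, and C3 is doubly bonded to C7. C5-O1 forms and C7-N6 breaks. C5-C3 drops to a single bond, and C3-C7 rises to a double bond.

The step drawn here, read from left to right, is a [2,3]-Meisenheimer rearrangement of an allylic amine oxide.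

The forecaster reasoned that the separated charges of the reactant would be quenched in the neutral product. It expected a strongly downhill step. The forecaster argued that a step of this kind should place its transition state before the midpoint. It thought that the isopropoxy group would push electron density onto C5 and slightly disfavour the approach of O1 there. It thought that the same group would also stabilise the positive character growing on the allyl fragment as C7-N6 loosened, which is probably mistaken, since the group sits on the middle carbon and an allyl cation carries its charge on the end carbons. The forecaster judged that these effects would leave a barrier it could name as one figure. It pictured C5-O1 as clearly longer than a normal single bond. It pictured C7-N6 as stretched beyond its resting length and still uncleaved. It concluded that the forming bond would be further from completion than the breaking bond from its start, and that the transition state would be early.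

What has to be known first is whether one saddle point joins the two ends. The optimised structure has a single imaginary frequency of 204i cm-1. What does that mode move? Of the stretching of the two forming and breaking bonds in the imaginary mode, C5-O1 makes up 61%. Of the stretching of the two forming and breaking bonds in the imaginary mode, C7-N6 makes up 39%.

How long is the forming contact? The scale comes from the finished bond, with a C5-O1 distance of 1.42 Å at the product end of the path; the saddle point itself has a C5-O1 distance of 2.14 Å at the transition state. The forecast of 2.10 Å for C5-O1 turned out 0.04 Å too short, which counts as a hit.

The breaking bond needs the same two readings. The path opens with a C7-N6 distance of 1.54 Å at the reactant end of the path, and the saddle point has a C7-N6 distance of 2.31 Å at the transition state. The forecast of 2.00 Å for C7-N6 turned out 0.31 Å too short.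

Geometry alone leaves the cost open, so energies have to come in. Energies are given in electronic energy at ωB97M-V/def2-TZVP//B3LYP-D3(BJ)/def2-SVP in the gas phase and a barrier is counted from the minimum at the reactant end of the path, unless something else is named. And the overall balance of the step? The calculation returns a reaction energy that comes to -10.7 kcal/mol between the minima at the two ends of the path, in electronic energy at ωB97M-V/def2-TZVP//B3LYP-D3(BJ)/def2-SVP in the gas phase.

Does the surrounding medium alter the climb? The barrier, counted from the reactant at its lowest located minimum, rises by 2.6 kcal/mol on the way from the gas phase into the SMD (solvation model based on density) continuum model of toluene, at B3LYP-D3(BJ)/def2-SVP, in electronic energy. The barrier, counted from the reactant at its lowest located minimum, rises by 5.3 kcal/mol on the way from the gas phase into the SMD (solvation model based on density) continuum model of acetonitrile, at B3LYP-D3(BJ)/def2-SVP, in electronic energy.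

How high is the barrier itself, and how much hangs on the functional and basis set? The barrier in electronic energy above the minimum at the reactant end of the path in the gas phase, always with the saddle point and the minima on both sides as optimised at B3LYP-D3(BJ)/def2-SVP, comes to 13.0 kcal/mol at B3LYP-D3(BJ)/def2-SVP, 14.9 kcal/mol at B3LYP/6-31G(d), 26.2 kcal/mol at M06-2X/6-311+G(d,p), 23.2 kcal/mol at ωB97X-D/def2-TZVP and 25.3 kcal/mol at ωB97M-V/def2-TZVP. The blind forecast of 21.0 kcal/mol for the barrier in electronic energy above the minimum at the reactant end of the path at ωB97M-V/def2-TZVP//B3LYP-D3(BJ)/def2-SVP in the gas phase turned out 4.3 kcal/mol too low.

What remains open is how the electrons stand at the saddle point. The charges are IAO charges and the bond orders are of Wiberg's kind, in the IAO basis, at B3LYP-D3(BJ)/def2-SVP. Start with the oxygen, where the path opens with a charge of -0.72 e on O1 at the reactant end of the path and the saddle point has a charge of -0.44 e on O1 at the transition state. For the nitrogen, the pair is a charge of 0.29 e on N6 at the reactant end of the path and a charge of 0.14 e on N6 at the transition state. At one carbon end the path has a charge of -0.37 e on C5 at the reactant end of the path, and the saddle point has a charge of -0.25 e on C5 at the transition state. At the other, the two values are a charge of -0.16 e on C7 at the reactant end of the path and a charge of -0.30 e on C7 at the transition state.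

How far has each bond come? The saddle point carries a bond order of 0.33 for C5-O1 and a bond order of 0.26 for C7-N6. The carbon skeleton has to be read as well, with a bond order of 1.42 for C5-C3 beside a bond order of 1.43 for C3-C7. C5-O1 has covered 35% of the way to its product bond order. C7-N6 has covered 70% of the way to its product bond order. Of the two, which stands further on? C7-N6 is further along than C5-O1 at the transition state. On average the two forming and breaking bonds stand at 52% of their change in bond order at the transition state. The calculation assigns a synchronicity of 0.66 at the transition state.

And where on the path does the saddle point stand? The blind forecast that the transition state would be early does not hold: the transition state is central.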